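`FC(F)(F)[C:5]#[CH:9].C[BH:4]C`

The bonds to be made, C9-B4 and C5-H4, and the bond to be broken, B4-H4, are read off the labels of `FC(F)(F)[C:5]#[CH:9].C[BH:4]C>>C[B:4](C)/[CH:9]=[CH:5]/C(F)(F)F`. The step drawn here, read from left to right, is a hydroboration of an alkyne by a free monomeric borane, boron and hydrogen adding to one side over four centres. The left side holds two molecules. `[CH:9]#[C:5]C(F)(F)F` is an alkyne whose triple bond C9-C5 joins C9, bearing one hydrogen, to C5, bearing the trifluoromethyl group. `C[BH:4]C` is dimethylborane, in which B4 carries two methyl groups and H4. The right side is a single molecule, `C[B:4](C)/[CH:9]=[CH:5]/C(F)(F)F`, an alkenylborane in which C9-C5 is a double bond. In this molecule, C9 carries B4 and one hydrogen, while C5 carries the former H4 and the trifluoromethyl group. B4 is bonded to three carbons and to no hydrogen. As drawn, B4 and the trifluoromethyl group stand on opposite sides of the double bond. By reaction energy is meant the difference between the separate, relaxed molecules of the two sides; only the level of the energy changes: the geometries are those of B3LYP-D3(BJ)/def2-SVP; the energies are electronic, in the gas phase. This step's reaction energy is -57.2 kcal/mol at B3LYP/def2-SVP and -61.6 kcal/mol at B3LYP-D3(BJ)/def2-SVP, a shift of -4.4 kcal/mol. Within the class, over 104 counted steps, shifts run from -8.0 kcal/mol to -4.2 kcal/mol in eight cases of ten, with a median of -5.3 kcal/mol; this step, one of those counted, lies inside that span. Given a further step of the class, take 5.3 kcal/mol off its reaction energy at B3LYP/def2-SVP to estimate the one at B3LYP-D3(BJ)/def2-SVP, allowing 2.7 kcal/mol (how far the span above reaches from its median); it is the shift's spread that the margin measures: how near either level comes to the true value is another matter. On this step: -57.2 kcal/mol less 5.3 kcal/mol gives -62.5 kcal/mol; the calculation at B3LYP-D3(BJ)/def2-SVP has -61.6 kcal/mol, 0.9 kcal/mol away, inside the margin.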